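Start with what hangs on the reacting atoms, all of it plain from the drawing: `COC(=O)O[C:1]1=[C:6](Cl)[C:9](=[O:5])[C:8](=[O:3])[O:2]1>>COC(=O)O[C:1]([C:6](Cl)=[C:9]=[O:5])=[O:2].[C-:8]#[O+:3]`. C1 bears a methyl carbonate group through an oxygen, and C6, its partner in the ring double bond, bears a chlorine. C9 and C8 are two neighbouring ring carbonyl carbons, with O5 on C9 and O3 on C8. C8 is also tied to the ring oxygen O2, which closes back to C1.

The step drawn here, read from left to right, is a loss of carbon monoxide from a furan-2,3-dione to an alpha-oxoketene.

Now walk through the drawing atom by atom. The reactant has a five-membered ring of four carbons and one oxygen. Read around it, the order is C1, C6, C9, C8, O2, and back to C1. As drawn, C1 has two oxygens on it, the ring oxygen O2 and the carbonate oxygen. The carbonate group itself is a carbonyl carbon between two oxygens, one leading to C1 and one to the methyl group. C6 is the only ring carbon with a halogen, and it stands right next to the ketone carbon C9. C8 carries nothing beyond O3, and every bond at C8 is on the list of changes.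

Two ring bonds have to go: O2-C8 breaks, and C8-C9 breaks. That frees C8 with O3 as carbon monoxide, `[C-:8]#[O+:3]`. C8-O3 is a double bond on the left and a triple bond on the right, drawn with a formal minus charge on carbon and a formal plus charge on oxygen.

What remains is an open chain, `COC(=O)O[C:1](=[O:2])[C:6](Cl)=[C:9]=[O:5]`. C1, C6 and C9 are still joined in a row. O2 now ends the chain at C1: O2-C1 rises to a double bond, so C1 becomes a carbonyl carbon that still carries the carbonate group. C6-C1 drops to a single bond. C9-C6 rises to a double bond, so C9 has double bonds to both C6 and O5, and that is the ketene end of the product. C6 keeps its chlorine and now stands between the carbonyl carbon C1 and the ketene carbon C9.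

One molecule goes in and two come out. No atoms that were apart in the reactant become bonded in the products. The bond to chlorine and the whole carbonate group are untouched as drawn.

How far a bond has come means the share that it has made of its change in Wiberg bond order between the path's two ends; energies are electronic, at B3LYP-D3(BJ)/def2-SVP, in the gas phase, counted from the minimum at the reactant end of the path. This step's barrier is 21.2 kcal/mol and its reaction energy +11.4 kcal/mol. The saddle point has O2-C8 at 2.18 Å (bond order 0.17) and C8-C9 at 2.01 Å (bond order 0.40). 68%: so far, on the mean, the two breaking bonds have come at the saddle point; over 158 steps of the class, computed alike, the median is 69%, and the middle eight tenths run from 65% to 74%: this step lies inside that span. Halved at the median of their reaction energies, +18.8 kcal/mol, these steps show a median of 67% at the saddle points of the less uphill half and of 72% in the other half: in this class the bonds have come less far at the saddle points of the less uphill steps; this step is of the less uphill half. Three classes computed alike, in the order of their median reaction energies, each with that median and with the median of how far the bonds have come at its saddle points: 118 steps of the kind a 1,3-dipolar cycloaddition of a nitrile oxide to an alkyne: -76.2 kcal/mol, 18%; 162 steps of the kind a [3,3]-sigmatropic rearrangement of an allylic cyanate or thiocyanate to an isocyanate or isothiocyanate: -29.8 kcal/mol, 38%; this step's own class, 158 steps: +18.8 kcal/mol, 69%. In 78 of every 100 steps of this step's class the bond that stands in O2-C8's place is further along at the saddle point than the one in C8-C9's, in 0 the other way round; in 22 the two are level or no call can be made; in this step O2-C8 is the further along.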